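Let us put the step on the board: `C[C:9](C)=[S+:1][O-:6].CS[C:7]#[C:3]C>>CS[C:7]1=[C:3](C)[O:6][S:1][C:9]1(C)C`. Two methyl groups sit on C9, and C9 is doubly bonded to S1, which carries the formal positive charge; O6 sits on S1 with the formal negative charge. On the other molecule, C7 bears a methylthio group and C3 bears a methyl group, with a triple bond between them. So the two ends of that triple bond differ. As drawn, two bonds form, C9-C7 and O6-C3. C9-S1 drops to a single bond, and C7-C3 is drawn as a double bond in the product. The product ring has five atoms, C7, C3, O6, S1 and C9, and the methylthio group stays on C7.

The step drawn here, read from left to right, is a 1,3-dipolar cycloaddition of a sulfine (a thiocarbonyl oxide) to an alkyne.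

Now the questions we want on the board. How high is the saddle point of this step? Above what do we measure it? And if we keep the structures and change the level, what becomes of the number?

We begin by fixing our terms: what follows is electronic energy at ωB97M-V/def2-TZVP on geometries from B3LYP-D3(BJ)/def2-SVP in the gas phase, with each barrier counted from the separated molecules, wherever nothing else is named. On those terms the calculation gives a barrier of 21.3 kcal/mol at ωB97M-V/def2-TZVP//B3LYP-D3(BJ)/def2-SVP in the gas phase, in electronic energy, above the separated molecules.

There is a second place to start. At the reactant end of the path the two molecules sit together as a complex, and that minimum is a starting point of its own. Measured from there, the same saddle point carries a barrier of 28.0 kcal/mol at ωB97M-V/def2-TZVP//B3LYP-D3(BJ)/def2-SVP in the gas phase, in electronic energy, above the complex of the two partners.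

How far apart do the two zeros lie? Counted from the complex of the two partners the barrier in electronic energy at B3LYP-D3(BJ)/def2-SVP in the gas phase is 9.6 kcal/mol higher than counted from the separated molecules. One caution: in a basis of this size each partner borrows the other's basis functions once the two are close, which lowers the complex and the transition state by a few kcal/mol against the separated molecules (basis-set superposition).

We now leave the zero at the separated molecules and vary the level alone. Keeping the structures of the saddle point and of the minima on both sides as B3LYP-D3(BJ)/def2-SVP gave them, the barrier in electronic energy above the separated molecules in the gas phase is 11.5 kcal/mol at B3LYP-D3(BJ)/def2-SVP, 16.3 kcal/mol at M06-2X/6-311+G(d,p), 22.4 kcal/mol at M06-2X/def2-TZVP, 18.9 kcal/mol at PBE0-D3(BJ)/def2-TZVP and 21.3 kcal/mol at ωB97M-V/def2-TZVP.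

How far does each of the others sit from the level that made the geometries? With B3LYP-D3(BJ)/def2-SVP as the reference, M06-2X/6-311+G(d,p)//B3LYP-D3(BJ)/def2-SVP gives a barrier, counted from the separated molecules, that is 4.8 kcal/mol higher, in electronic energy in the gas phase. Next on the board, with B3LYP-D3(BJ)/def2-SVP as the reference, M06-2X/def2-TZVP//B3LYP-D3(BJ)/def2-SVP gives a barrier, counted from the separated molecules, that is 10.9 kcal/mol higher, in electronic energy in the gas phase. And for the third, with B3LYP-D3(BJ)/def2-SVP as the reference, PBE0-D3(BJ)/def2-TZVP//B3LYP-D3(BJ)/def2-SVP gives a barrier, counted from the separated molecules, that is 7.4 kcal/mol higher, in electronic energy in the gas phase.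

Where does the step lead, once the ring is closed? The path has a -51.6 kcal/mol reaction energy at B3LYP-D3(BJ)/def2-SVP in the gas phase, in electronic energy, between the minima at the two ends of the path. The step delivers a -43.5 kcal/mol reaction energy at ωB97M-V/def2-TZVP//B3LYP-D3(BJ)/def2-SVP in the gas phase, in electronic energy, between the minima at the two ends of the path.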